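How high is the barrier for this step, and does the answer depend on how I count it?

Start with what is drawn. In `[C-:8]#[N+:9][c:1]1ccccc1C=O` the ring carbon C1 carries the isocyano group through N9, and N9 is triple-bonded to the terminal carbon C8. The ring position next to C1 carries the formyl group. In `[N:9]#[C:8][c:1]1ccccc1C=O` C1 carries C8, C8 is triple-bonded to N9, and the formyl group stays where it was. So C1-C8 forms and C1-N9 breaks.

The step drawn here, read from left to right, is a rearrangement of an isocyanide to a nitrile.

The forecaster reasoned that C1 would slide across the triple bond, which should stay intact. The forecaster judged that the forming C1-C8 bond would not fully repay the breaking C1-N9 bond at the saddle point. The aryl group should ease the bridged arrangement slightly through its pi system. The forecaster thought the formyl group would reduce what the ring can donate, and that it would add slightly to the barrier. For the overall energy, the nitrile side was expected to be favoured. The forecaster reasoned that the reactant suffered from formal charge separation and a weak ring-to-nitrogen bond. Exchanging these for a carbon-carbon bond and a conventional triple bond should release energy, and conjugation of the ring with the cyano group should add a little.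

Now let us put energies on the step. The level is ωB97M-V/def2-TZVP//B3LYP-D3(BJ)/def2-SVP in the gas phase and the energies are given in electronic energy, unless something else is named; a barrier is counted from the reactant at its lowest located minimum. The calculation gives a 37.0 kcal/mol barrier in electronic energy above the reactant at its lowest located minimum at ωB97M-V/def2-TZVP//B3LYP-D3(BJ)/def2-SVP in the gas phase. The blind forecast of 38.0 kcal/mol for the barrier in electronic energy above the reactant at its lowest located minimum at ωB97M-V/def2-TZVP//B3LYP-D3(BJ)/def2-SVP in the gas phase was 1.0 kcal/mol too high, which counts as a hit. For the whole step, the calculation arrives at a reaction energy of -19.8 kcal/mol in electronic energy between the separate, relaxed molecules of the two sides at ωB97M-V/def2-TZVP//B3LYP-D3(BJ)/def2-SVP in the gas phase. The blind forecast of -23.0 kcal/mol for the reaction energy in electronic energy between the separate, relaxed molecules of the two sides at ωB97M-V/def2-TZVP//B3LYP-D3(BJ)/def2-SVP in the gas phase was 3.2 kcal/mol too low.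

Your second question begins with the starting point. One molecule stands on the left of the arrow, so no partners have to be brought together. The path still has a starting point of its own, and from there the count yields a 37.1 kcal/mol barrier in electronic energy above the minimum at the reactant end of the path at ωB97M-V/def2-TZVP//B3LYP-D3(BJ)/def2-SVP in the gas phase.

Then comes the method. With the saddle point and the minima on both sides kept as optimised at B3LYP-D3(BJ)/def2-SVP, the barrier in electronic energy above the reactant at its lowest located minimum in the gas phase comes to 42.3 kcal/mol at B3LYP-D3(BJ)/def2-SVP, 39.5 kcal/mol at B3LYP-D3(BJ)/def2-TZVP, 38.1 kcal/mol at M06-2X/6-31G(d), 38.4 kcal/mol at ωB97X-D/6-311+G(d,p) and 37.0 kcal/mol at ωB97M-V/def2-TZVP. Set against the level that made the geometries, the first comparison keeps the functional: going from B3LYP-D3(BJ)/def2-SVP to B3LYP-D3(BJ)/def2-TZVP//B3LYP-D3(BJ)/def2-SVP, in electronic energy in the gas phase, lowers the barrier, counted from the reactant at its lowest located minimum, by 2.8 kcal/mol. The next comparison changes functional and basis: going from B3LYP-D3(BJ)/def2-SVP to M06-2X/6-31G(d)//B3LYP-D3(BJ)/def2-SVP, in electronic energy in the gas phase, lowers the barrier, counted from the reactant at its lowest located minimum, by 4.2 kcal/mol. Likewise, going from B3LYP-D3(BJ)/def2-SVP to ωB97X-D/6-311+G(d,p)//B3LYP-D3(BJ)/def2-SVP, in electronic energy in the gas phase, lowers the barrier, counted from the reactant at its lowest located minimum, by 3.9 kcal/mol.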